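The forecaster could see the two drawn molecules, the product, the list of bonds that change and the method to be used; of the energies, lengths and bond orders it could see nothing. What the drawings hold is quickly told. One molecule, `[O-:6][N+:9]#[C:8]Br`, is a short chain of bromine, carbon, nitrogen and oxygen, with a formal plus on nitrogen and a formal minus on oxygen. The other, `[CH2:1]=[C:3](C=O)CC`, has a double bond between a methylene end and a carbon that also carries an ethyl group and an aldehyde group. To fix the names, partner A is `[O-:6][N+:9]#[C:8]Br`, which bears O6, C8 and N9, and partner B is `[CH2:1]=[C:3](C=O)CC`, which bears C1 and C3. The product `CC[C@:3]1(C=O)[CH2:1][O:6][N:9]=[C:8]1Br` contains a ring of five atoms. Two new bonds are needed for it: C8-C3 forms and O6-C1 forms. On the drawings C8-N9 drops to a double bond and C3-C1 drops to a single bond. C3 ends up with four carbon neighbours.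

From these drawings the forecaster reasoned that both new bonds would be made in a single event. It thought that the aldehyde group should leave C1 as the end of the double bond poorer in electrons, and that the oxygen should be the more nucleophilic end of the chain. The forecaster concluded that the oxygen contact to C1 should therefore be the shorter of the two new contacts. It expected the contact of C8 with C3 to be longer, since C8 brings a bromine with it and C3 would become a quaternary centre. Both contacts were expected to be still long at the saddle point. The forecaster judged that an addition of this kind should release energy and should pass through a transition state close to the starting molecules. For the height of the barrier it weighed two things. It thought that the bromine should keep the chain reactive, while the filling of C3 and the moving aside of the ethyl group should add to the cost.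

Now to the calculation, beginning with geometry. The reacting atoms form a ring of five atoms at the saddle point, with the aldehyde carbonyl group s-trans to the reacting C3-C1 double bond. The optimised structure there has C8-C3 at 2.30 Å at the transition state. The forecast of 2.30 Å for C8-C3 is exactly the calculated value and counts as a hit. The other new contact appears as O6-C1 at 2.23 Å. For this oxygen contact, the forecast of 2.18 Å for O6-C1 is 0.05 Å shorter than the calculated value and counts as a hit. For scale, the finished ring has C8-C3 at 1.53 Å at the product end of the path and O6-C1 at 1.45 Å.

Lengths are one way to ask how far the bonds have come; bond orders are another. A word on terms: by bond order is meant the Wiberg bond order in the IAO basis, by charge the IAO charge, at B3LYP-D3(BJ)/def2-SVP. On that count, C8-C3 has covered 24% of the way to its product bond order at the transition state, and O6-C1 has covered 27% of the way to its product bond order. Averaged, the two forming bonds have made 26% of their change in bond order on average. Concerning the place of the saddle point on the path, the blind forecast that the transition state would be early holds: the saddle point is early.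

What remains is the energy. As a convention, energies are given in electronic energy at ωB97M-V/def2-TZVP//B3LYP-D3(BJ)/def2-SVP in the gas phase, unless something else is named, and a barrier is counted from the separated molecules. The two molecules have to be bent out of their resting shapes before they can join, and the electronic distortion energy of partner A at B3LYP-D3(BJ)/def2-SVP in the gas phase, 16.2 kcal/mol, is larger than that of partner B, 3.9 kcal/mol. Against that cost stands an electronic interaction energy of -15.3 kcal/mol between the two distorted partners at the transition state at B3LYP-D3(BJ)/def2-SVP in the gas phase. At the level of the geometry the climb comes out as a 4.9 kcal/mol barrier in electronic energy above the separated molecules at B3LYP-D3(BJ)/def2-SVP in the gas phase. The product side is reached with a -51.7 kcal/mol reaction energy in electronic energy between the separate, relaxed molecules of the two sides at ωB97M-V/def2-TZVP//B3LYP-D3(BJ)/def2-SVP in the gas phase. With the single-point energies the calculation arrives at a 9.5 kcal/mol barrier in electronic energy above the separated molecules at ωB97M-V/def2-TZVP//B3LYP-D3(BJ)/def2-SVP in the gas phase. The blind forecast of 14.5 kcal/mol for the barrier in electronic energy above the separated molecules at ωB97M-V/def2-TZVP//B3LYP-D3(BJ)/def2-SVP in the gas phase lies 5.0 kcal/mol over the calculated value.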